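`Clc1cccc(/[CH:5]=[CH:4]\[CH2:6][O:8][C:7]#[N:9])c1>>Clc1cccc([C@H:5]([N:9]=[C:7]=[O:8])[CH:4]=[CH2:6])c1`

`CC(C)O/[CH:5]=[CH:4]\[CH2:6][O:8][C:7]#[N:9]>>CC(C)O[C@@H:5]([CH:4]=[CH2:6])[N:9]=[C:7]=[O:8]`

The two reactions drawn here belong to one class: read from left to right, each is a [3,3]-sigmatropic rearrangement of an allylic cyanate or thiocyanate to an isocyanate or isothiocyanate.

What stays the same in the 3-chlorophenyl member and the isopropoxy member is the reacting chain. C5 is double-bonded to C4, C4 is joined to the methylene carbon C6, C6 carries the oxygen O8, O8 is bonded to C7, and C7 is triple-bonded to N9. The same change happens in each molecule. The new bond N9-C5 forms and O8-C6 breaks. C4-C5 drops to a single bond, C6-C4 rises to a double bond, C7-O8 rises to a double bond, and N9-C7 drops from a triple to a double bond. C5, C4, C6, O8, C7 and N9 make up the ring of six reacting atoms.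

The one group that is changed stands on C5, an atom that gains a bond. In the 3-chlorophenyl member, C5 carries a benzene ring with chlorine meta to the point of attachment. In the isopropoxy member, C5 carries an isopropyl group through an ether oxygen.

Each product is an isocyanate. C5 now holds a hydrogen, the changed group, the nitrogen N9 and a vinyl group made of C4 and C6, while C7 sits between N9 and O8.

Gaps of 1.0 kcal/mol or less are left uncalled; all barriers here are electronic energies in the gas phase; either member's barrier starts from the reactant at its lowest located minimum; one set of geometries, from B3LYP-D3(BJ)/def2-SVP, serves both levels.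

At B3LYP-D3(BJ)/def2-SVP the calculation gives 14.8 kcal/mol for the 3-chlorophenyl member and 9.3 kcal/mol for the isopropoxy member, a gap of 5.5 kcal/mol with the isopropoxy member as the lower.

At B3LYP-D3(BJ)/def2-TZVP the barrier is 12.5 kcal/mol for the 3-chlorophenyl member and 6.8 kcal/mol for the isopropoxy member; the gap is 5.7 kcal/mol, and the lower barrier is the isopropoxy member's.

Between B3LYP-D3(BJ)/def2-SVP and B3LYP-D3(BJ)/def2-TZVP the two barriers move by -2.3 kcal/mol (the 3-chlorophenyl member) and -2.5 kcal/mol (the isopropoxy member): the gap (the isopropoxy member's barrier less the 3-chlorophenyl member's) goes from -5.5 kcal/mol to -5.7 kcal/mol and so moves by 0.2 kcal/mol.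

Taking the counted pairs of the class together, 206 pairs of 148 reactions, the same change of level moves a barrier by 2.0 kcal/mol in the median and a pair's gap by 0.4 kcal/mol, sizes without sign; eight of ten gaps move by 0.7 kcal/mol or less; where the gap is called at B3LYP-D3(BJ)/def2-SVP, in 141 pairs, the order holds at B3LYP-D3(BJ)/def2-TZVP in 134, turns in none and is too close to call in 7; this pair is among those counted.

With a further pair of the class in view, what the gap is at B3LYP-D3(BJ)/def2-SVP serves as the estimate at B3LYP-D3(BJ)/def2-TZVP, and 0.7 kcal/mol is what eight of ten keep within; a barrier by itself moves by 2.0 kcal/mol in the median, at least twice as far as a gap (0.4 kcal/mol); the 0.7 kcal/mol comes from the spread of the gaps' moves and holds nothing of the error of either level.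

Worked on this pair: a move of 0.2 kcal/mol, within the 0.7 kcal/mol that eight of ten keep; and the order stands: the lower barrier is the isopropoxy member's at B3LYP-D3(BJ)/def2-SVP and at B3LYP-D3(BJ)/def2-TZVP.

How often such an estimate holds was counted on some computed cases of the class; for further cases it may hold less often.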